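`C[N:5]1[C:4](=[O:7])[C:2](=O)[CH:9]=[C:8]1c1ccc(C(=O)C(F)(F)F)cc1`

Notes to self on one ring-opening step. Reading the drawing around the reacting atoms: N5 carries a methyl group, C8 carries a phenyl ring with a trifluoroacetyl group at its para position, and C9 carries one hydrogen. C4 and C2 are neighbouring carbonyl carbons, with O7 on C4 and an unlabelled oxygen on C2. The reaction as drawn is `C[N:5]1[C:4](=[O:7])[C:2](=O)[CH:9]=[C:8]1c1ccc(C(=O)C(F)(F)F)cc1>>C/[N:5]=[C:8](\c1ccc(C(=O)C(F)(F)F)cc1)[CH:9]=[C:2]=O.[C-:4]#[O+:7]`. As drawn, from left to right, this step is a loss of carbon monoxide from a pyrrole-2,3-dione to an imidoylketene.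

The reactant is a five-membered ring, running N5, C4, C2, C9, C8 and back to N5. C4 sits between N5 and C2, so it is the amide carbonyl carbon, and C2 is a ketone carbonyl carbon. The ring's carbon-carbon double bond joins C9 and C8, which puts the aryl-bearing carbon directly on the nitrogen.

Two ring bonds are cut: N5-C4 breaks and C4-C2 breaks. That removes C4 from the ring with O7 still attached, and the bond C4-O7, drawn double in the reactant, is drawn triple in the carbon monoxide, with a formal minus on C4 and a formal plus on O7. The remaining four ring atoms form an open chain. N5-C8 rises to a double bond, giving an imine whose nitrogen bears the methyl group and whose carbon bears the aryl ring. C9-C8 drops to a single bond. C2-C9 rises to a double bond, and C2, with its oxygen, is now the central carbon of a ketene, with C9 as its hydrogen-bearing end. The trifluoroacetyl group is drawn identically on both sides.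

Both barriers are electronic energies in the gas phase, counted from the reactant at its lowest located minimum, on geometries from B3LYP-D3(BJ)/def2-SVP. This step's barrier reads 44.8 kcal/mol at B3LYP-D3(BJ)/def2-SVP and 40.0 kcal/mol at B3LYP-D3(BJ)/def2-TZVP, a move by -4.8 kcal/mol. Among the 125 steps of its class computed alike the median move is -5.1 kcal/mol; between -5.6 kcal/mol and -4.6 kcal/mol lie eight of ten: this step lies inside that span. A next step of this class computed alike: its barrier at B3LYP-D3(BJ)/def2-SVP plus the class's median, give or take 0.5 kcal/mol, is what to expect at B3LYP-D3(BJ)/def2-TZVP: it held in eight of ten or more of these steps. For this step too the sum came within the allowance: 39.7 kcal/mol, 0.3 kcal/mol from its barrier at B3LYP-D3(BJ)/def2-TZVP; with nothing added the two barriers lie 4.8 kcal/mol apart; this step is itself among the 125 steps counted.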